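Notes to self on one swapped group. Start with the drawing: `C[C:2]#[N+:7][CH2-:5].C[C:4](Oc1ccccc1)=[CH2:6]>>C[C:2]1=[N:7][CH2:5][CH2:6][C@:4]1(C)Oc1ccccc1`. In `[CH2-:5][N+:7]#[C:2]C`, C2 carries a methyl group, C5 is a bare methylene end, and N7 stands between them. The alkene partner has C6 as its methylene end, and C4 carries a methyl group plus the group that varies: phenoxy in `[CH2:6]=[C:4](C)Oc1ccccc1`, cyanomethyl in `[CH2:6]=[C:4](C)CC#N`. The varied group stands on C4, an atom that gains a bond: C2-C4 forms there, and C5-C6 forms at the neighbouring C6. Phenoxy puts an oxygen directly on C4; cyanomethyl puts a methylene there, with the cyano group beyond it.

The forecaster reasoned that this dipole would be nucleophilic and that its barrier should fall as the alkene became poorer in electrons. The phenoxy oxygen should push lone-pair density onto C6 and hinder attack by C5. Cyanomethyl should pull only weakly through its methylene and leave the alkene slightly poorer in electrons. The forecaster expected the cyanomethyl member to have the lower barrier and guessed a figure for the gap.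

Unless the sentence names something else, read every energy as electronic energy at ωB97M-V/def2-TZVP on geometries from B3LYP-D3(BJ)/def2-SVP in the gas phase and every barrier as measured from the separated molecules. The blind forecast that the cyanomethyl member would have the lower barrier holds: the barrier in electronic energy above the separated molecules at ωB97M-V/def2-TZVP//B3LYP-D3(BJ)/def2-SVP in the gas phase for the cyanomethyl member, 5.5 kcal/mol, is lower than that for the phenoxy member, 10.0 kcal/mol. On the size of the gap, the blind forecast of 3.0 kcal/mol for the gap by which the cyanomethyl member would lie below the other, both barriers taken in electronic energy above the separated molecules at ωB97M-V/def2-TZVP//B3LYP-D3(BJ)/def2-SVP in the gas phase, came out 1.5 kcal/mol too small, which counts as a hit. Written as a single difference, the barrier in electronic energy above the separated molecules at ωB97M-V/def2-TZVP//B3LYP-D3(BJ)/def2-SVP in the gas phase of the phenoxy member lies 4.5 kcal/mol above that of the cyanomethyl member.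

Now the transition states, one bond at a time. The bond orders are of Wiberg's kind, in the IAO basis, at B3LYP-D3(BJ)/def2-SVP. The varied group stands on C4, and the bond to ask about now is C2-C4. C2-C4 at the transition state of the phenoxy member, 2.33 Å, is shorter than that bond at the transition state of the cyanomethyl member, 2.43 Å. Then C5-C6, where the two methylene ends meet. C5-C6 at the transition state of the cyanomethyl member, 2.46 Å, is shorter than that bond at the transition state of the phenoxy member, 2.56 Å. Inside the phenoxy member, C2-C4 at the transition state of the phenoxy member, 2.33 Å, is shorter than C5-C6, 2.56 Å.

How far has each bond come? At the transition state of the phenoxy member, C2-C4 and C5-C6 are about equally far along, and C5-C6 and C2-C4 are about equally far along at the transition state of the cyanomethyl member. The two members are about the same in the share of its change in bond order that C2-C4 has made and the share of its change in bond order that C5-C6 has made, all at the transition state. On position along the path, the transition state is early in both members.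

Where does the step end? The reaction energy in electronic energy between the separate, relaxed molecules of the two sides at ωB97M-V/def2-TZVP//B3LYP-D3(BJ)/def2-SVP in the gas phase for the phenoxy member, -74.8 kcal/mol, is higher than that for the cyanomethyl member, -77.3 kcal/mol. Then the barriers again, from the geometry's side: the barrier in electronic energy above the separated molecules at B3LYP-D3(BJ)/def2-SVP in the gas phase for the cyanomethyl member, 2.5 kcal/mol, is lower than that for the phenoxy member, 6.5 kcal/mol.

Does the C2-C4 distance at the transition state go along with the barrier here?

In this pair the lower barrier in electronic energy above the separated molecules at ωB97M-V/def2-TZVP//B3LYP-D3(BJ)/def2-SVP in the gas phase goes with the longer C2-C4 distance at the transition state.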